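In `CC(C)[C:6](=[O:7])[N:3](C)[SiH:4](C)C>>CC(C)/[C:6]([O:7][SiH:4](C)C)=[N:3]\C`, Si4-O7 forms and Si4-N3 breaks, while N3-C6 rises to a double bond and C6-O7 drops to a single bond. The step drawn here, read from left to right, is a 1,3-shift of a silyl group from nitrogen to oxygen. The silicon atom Si4 carries one hydrogen and two methyl groups, and it has to leave N3 and end on O7, two atoms that are both bonded to C6. How high is the saddle point between these two structures? And what does a height mean here: which kind of energy, which level, counted from which minimum? A single figure answers nothing until those terms are fixed, so they come at the outset. The level is ωB97M-V/def2-TZVP//B3LYP-D3(BJ)/def2-SVP in the gas phase and the energies are given in electronic energy, unless something else is named; a barrier is counted from the reactant at its lowest located minimum. On those terms, the calculation gives a barrier of 13.0 kcal/mol in electronic energy above the reactant at its lowest located minimum at ωB97M-V/def2-TZVP//B3LYP-D3(BJ)/def2-SVP in the gas phase.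

What has to be added to that bare electronic figure? With zero-point energy included, the step has a barrier of 12.3 kcal/mol in electronic energy with zero-point energy above the reactant at its lowest located minimum at ωB97M-V/def2-TZVP//B3LYP-D3(BJ)/def2-SVP in the gas phase. As an enthalpy, it comes to a barrier of 12.1 kcal/mol in enthalpy above the reactant at its lowest located minimum at ωB97M-V/def2-TZVP//B3LYP-D3(BJ)/def2-SVP in the gas phase. And in free energy? The harmonic treatment yields a barrier of 11.8 kcal/mol in free energy (harmonic, 1 atm) above the reactant at its lowest located minimum at ωB97M-V/def2-TZVP//B3LYP-D3(BJ)/def2-SVP in the gas phase. The soft vibrations can be handled another way. The treatment of low modes after Grimme gives each vibration an entropy between that of a harmonic oscillator and that of a free rotor, the closer to the rotor the softer the vibration, and it leaves zero-point energy and enthalpy harmonic. Treated so, the step has a barrier of 12.2 kcal/mol in free energy (low modes after Grimme, 1 atm) above the reactant at its lowest located minimum at ωB97M-V/def2-TZVP//B3LYP-D3(BJ)/def2-SVP in the gas phase. One question remains open here: what does the other standard state give? The harmonic treatment answers with a barrier of 11.8 kcal/mol in free energy (harmonic, 1 M) above the reactant at its lowest located minimum at ωB97M-V/def2-TZVP//B3LYP-D3(BJ)/def2-SVP in the gas phase. The low modes after Grimme answer with a barrier of 12.2 kcal/mol in free energy (low modes after Grimme, 1 M) above the reactant at its lowest located minimum at ωB97M-V/def2-TZVP//B3LYP-D3(BJ)/def2-SVP in the gas phase.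

And if the geometries stay and only the level of theory changes? Keeping the structures of the saddle point and of the minima on both sides as B3LYP-D3(BJ)/def2-SVP gave them, the barrier in electronic energy above the reactant at its lowest located minimum in the gas phase is 14.9 kcal/mol at B3LYP-D3(BJ)/def2-SVP, 13.7 kcal/mol at B3LYP-D3(BJ)/6-31G(d), 13.4 kcal/mol at PBE0-D3(BJ)/def2-SVP, 14.9 kcal/mol at ωB97X-D/def2-SVP and 13.0 kcal/mol at ωB97M-V/def2-TZVP. Each of these can also be set against the level that produced the geometries. With the functional unchanged and the basis set swapped, going from B3LYP-D3(BJ)/def2-SVP to B3LYP-D3(BJ)/6-31G(d)//B3LYP-D3(BJ)/def2-SVP, in electronic energy in the gas phase, lowers the barrier, counted from the reactant at its lowest located minimum, by 1.1 kcal/mol. With the basis set kept and the functional swapped, going from B3LYP-D3(BJ)/def2-SVP to PBE0-D3(BJ)/def2-SVP//B3LYP-D3(BJ)/def2-SVP, in electronic energy in the gas phase, lowers the barrier, counted from the reactant at its lowest located minimum, by 1.4 kcal/mol. For a third functional on that basis set, going from B3LYP-D3(BJ)/def2-SVP to ωB97X-D/def2-SVP//B3LYP-D3(BJ)/def2-SVP, in electronic energy in the gas phase, moves the barrier, counted from the reactant at its lowest located minimum, by 0.0 kcal/mol, which counts as about the same.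

Where does the step lead? The step has a reaction energy of 3.6 kcal/mol in electronic energy between the minima at the two ends of the path at B3LYP-D3(BJ)/def2-SVP in the gas phase. The path closes on a reaction energy of 2.6 kcal/mol in electronic energy between the minima at the two ends of the path at ωB97M-V/def2-TZVP//B3LYP-D3(BJ)/def2-SVP in the gas phase.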